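`FC(F)[C:8](=[CH2:4])[N-:2][N+:9]#[C:7]c1ccccc1>>FC(F)[C:8]1=[N:2][N:9]=[C:7](c2ccccc2)[CH2:4]1`

`Fc1ccc([C:8](=[CH2:4])[N-:2][N+:9]#[C:7]c2ccccc2)cc1>>Fc1ccc([C:8]2=[N:2][N:9]=[C:7](c3ccccc3)[CH2:4]2)cc1`

The two reactions drawn here belong to one class: read from left to right, each is a 1,5-electrocyclisation of an N-vinyl nitrile imine.

One thing differs between the two structures: the group on C8, a difluoromethyl group in the difluoromethyl member and a 4-fluorophenyl group in the 4-fluorophenyl member. Everything else in the two drawings is identical. Each reactant has an open chain of five atoms, so walk along it. C4 is a terminal methylene carbon, joined by a double bond to C8. C8 is joined by a single bond to N2, which carries the formal negative charge. N2 is joined to N9, which carries the formal positive charge, and N9 is joined by a triple bond to C7. C7 bears an unsubstituted phenyl ring. In both reactions C7-C4 forms, and that is the one new bond of the drawing; as drawn, no bond breaks. The rest is a reshuffling of bond orders along the chain: C8-C4 drops to a single bond, N2-C8 rises to a double bond, and C7-N9 is drawn triple on the left and double on the right. The changed group stands on C8, next to C4, which is one of the two atoms of the new bond; C8 itself is not an end of that bond. Each product is a neutral five-membered ring made of C8, N2, N9, C7 and C4, with the two nitrogens adjacent and C4 a methylene carbon between C7 and C8. The phenyl ring remains on C7, and the changed group remains on C8.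

The geometries come from B3LYP-D3(BJ)/def2-SVP for both kinds of energy, the harmonic frequencies from the same level; gaps of 1.0 kcal/mol or less are left uncalled; every barrier below is computed at B3LYP-D3(BJ)/def2-SVP in the gas phase; the zero of both barriers is the reactant at its lowest located minimum; the free energies are for 298.15 K, each molecule taken as an ideal gas at 1 atm.

In electronic energy the barrier is 18.2 kcal/mol for the difluoromethyl member and 15.8 kcal/mol for the 4-fluorophenyl member; between the two lies a gap of 2.4 kcal/mol, the 4-fluorophenyl member being the lower.

In free energy, the difluoromethyl member has a barrier of 18.8 kcal/mol and the 4-fluorophenyl member one of 16.8 kcal/mol; between the two lies a gap of 2.0 kcal/mol, the 4-fluorophenyl member being the lower.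

The change from electronic energy to free energy moves the difluoromethyl member's barrier by +0.6 kcal/mol and the 4-fluorophenyl member's by +1.0 kcal/mol; taken as the 4-fluorophenyl member's barrier less the difluoromethyl member's, the gap is -2.4 kcal/mol in electronic energy and -2.0 kcal/mol in free energy, a move of 0.4 kcal/mol.

For the 86 pairs counted in this class, which 59 reactions make up, a barrier's move has a median size of 0.7 kcal/mol, a gap's move one of 0.4 kcal/mol, and eight of ten gaps move by no more than 0.6 kcal/mol; of the 41 pairs whose gap is called in electronic energy, the order in free energy is the same in 30, the reverse in none and too close to call in 11; the count takes in this pair too.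

If a further pair of this class is in question, the estimate of the gap in free energy is the gap in electronic energy, to within 0.6 kcal/mol in eight cases of ten; a single barrier moves further, though by less than twice as much: 0.7 kcal/mol in the median against 0.4 kcal/mol; these numbers leave aside how near the harmonic treatment comes to the truth.

With 0.4 kcal/mol, the move of this pair's gap lies within the allowance of 0.6 kcal/mol; the order of the two holds, with the 4-fluorophenyl member the lower in electronic energy as in free energy.

How often such an estimate holds was counted on some computed cases of the class; for further cases it may hold less often.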